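What meets the eye first in `C1CCC[NH+:9]1[C@@]([O-:3])(OC)C(C1C(N/C(C=1O)=C\c1ccc(c(Cl)c1)O)=O)=O.[nH:10]1cccc[c:4]1=[O:1]>>C1(O)=C(C(=O)[C@]([OH:3])(OC)[N:9]2CCCC2)C(=O)N/C1=C\c1ccc(c(c1)Cl)O.[OH:1][c:4]1cccc[n:10]1`?

The forecaster thought of an alkoxide at O3 and a protonated nitrogen at N9 on the same carbon. It reasoned that these separated charges should be strongly destabilising in the gas phase. It pictured the pyridone bridging the two sites.

Which proton should come first? The forecaster pictured N10 giving H10 to O3 and O1 taking H9 from N9. The alkoxide should pull H10 first, because this would quench the most unstable centre. O1 would then become basic enough to take H9.

How far should the two breaking bonds stretch? The forecaster expected N10-H10 to be stretched more than N9-H9. It reasoned that H9 would come second but would be strongly drawn to O1.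

And what should the barrier cost? The forecaster reasoned that the cost would lie mainly in reorganising the ring of the two molecules and in stretching the two bonds.

What do the drawn structures fix before any number? Two bonds form, O3-H10 and H9-O1. Two break, N9-H9 and N10-H10. O1-C4 drops to a single bond. In the reactants N9 carries a positive formal charge and O3 a negative one; in the products both are neutral.

The drawing shows a proton relay via 2-pyridone that turns a zwitterionic tetrahedral adduct into the neutral form.

Behind both geometries and energies stands OrbMol v2, which is a neural network potential. In what follows, barriers start from the starting minimum, in gas-phase electronic energy; at the reactant end the molecules lie together as a single complex.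

How high is the climb? The step comes with a barrier of 7.9 kcal/mol. The blind guess of 3.0 kcal/mol for the barrier was 4.9 kcal/mol too low. The energy balance of the step is a reaction energy of 2.1 kcal/mol between the path's two minima, with the products together as one complex. Just one starting conformer and arrangement of the partners was followed.

What of the two bonds that form? O3-H10 at the saddle, 1.14 Å, is shorter than H9-O1, 1.42 Å. Set beside them are O3-H10 at 1.00 Å at the product end of the path and H9-O1 at 1.00 Å in the path's last minimum.

How far has each bond changed at the saddle point? For this question, GFN2-xTB yielded the Wiberg bond orders. The two forming bonds come to a bond order of 0.54 for O3-H10 at the transition state and a bond order of 0.24 for H9-O1. The two breaking bonds show a bond order of 0.65 for N9-H9 and a bond order of 0.33 for N10-H10. The carbon-oxygen bond of the pyridone stands at a bond order of 1.37 for O1-C4.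

Now the bond at the pyridone nitrogen. The optimised structures have N10-H10 at 1.04 Å at the start of the path and N10-H10 at 1.38 Å in the transition state. The guess of 1.40 Å for N10-H10 proved 0.02 Å too long.

That leaves the bond at the pyrrolidine nitrogen, with N9-H9 at 1.05 Å at the path's start and N9-H9 at 1.13 Å at the transition state. The guess of 1.20 Å for N9-H9 turned out 0.07 Å too long. The potential approximates ωB97M-V with def2-TZVPD. One shift fitted to DFT on steps of this kind lowered the energy of the saddle point by three tenths of a kcal/mol. The electronic energies hold no zero-point energy, and a hydrogen moves in this step. A hydrogen bond that is not drawn joins a hydroxyl hydrogen of the substrate to O3 at all three points.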